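`CC(C)(C)[N+:7](=[CH2:9])[O-:1].Cl[C:2]#[CH:3]`

The ring of atoms in which the bonds change has five members at the saddle point: O1, N7, C9, C2 and C3. Three of them come from one molecule and two from the other. Drawn with its labels, the step is `CC(C)(C)[N+:7](=[CH2:9])[O-:1].Cl[C:2]#[CH:3]>>CC(C)(C)[N:7]1[CH2:9][C:2](Cl)=[CH:3][O:1]1`.

The step drawn here, read from left to right, is a 1,3-dipolar cycloaddition of a nitrone to an alkyne.

Which molecule brings which atoms? The nitrone `CC(C)(C)[N+:7](=[CH2:9])[O-:1]` brings the chain C9, N7, O1. C9 is a methylene end, joined to N7 by a double bond. N7 carries the formal positive charge, and O1, singly bonded to N7, carries the formal negative charge. The alkyne `Cl[C:2]#[CH:3]` brings C2 and C3, joined by a triple bond.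

What sits on the reacting atoms? N7 bears a tert-butyl group, so the carbon next to N7 carries three methyl groups. C9 bears two hydrogens, and O1 bears no group at all beyond its bond to N7. On the alkyne the two ends differ: C2 bears the chlorine and C3 bears a hydrogen.

Which new bonds appear? There are two, and each joins one end of the nitrone chain to one end of the alkyne. C9-C2 forms between the methylene carbon and the chlorine-bearing carbon. O1-C3 forms between the oxygen and the hydrogen-bearing carbon.

What becomes of the bonds already present? C9-N7 drops to a single bond. C2-C3, a triple bond in the alkyne, is a double bond in the product. N7 and O1 are joined in every drawn structure, and no bond breaks as drawn.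

What stands at the end of the step? The product `CC(C)(C)[N:7]1[CH2:9][C:2](Cl)=[CH:3][O:1]1` is one neutral molecule, and the formal charges of the nitrone are gone. Its five-membered ring runs N7, C9, C2, C3, O1 and back to N7, with nitrogen and oxygen as neighbours. The tert-butyl group is still on N7, and C9 is now a ring methylene between N7 and C2. The chlorine is still on C2 and the hydrogen on C3, the two ends of the ring's double bond.

How far a bond has come means the share that it has made of its change in Wiberg bond order between the path's two ends; energies are electronic, at B3LYP-D3(BJ)/def2-SVP, in the gas phase, counted from the complex of the two partners. The step has a barrier of 16.3 kcal/mol and a reaction energy of -45.3 kcal/mol. The saddle point in numbers: C9-C2 2.17 Å (bond order 0.34) and O1-C3 2.17 Å (bond order 0.30).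

30%: so far, on the mean, the two forming bonds have come at the saddle point; over 223 steps of the class, computed alike, the median is 31%, and the middle eight tenths run from 28% to 33%: this step lies inside that span. These steps split at their median reaction energy, -43.3 kcal/mol: the more downhill half has its saddle points at a median of 29%, the other half at 32%: in this class the bonds have come less far at the saddle points of the more downhill steps; this step is of the more downhill half. Its class beside two others computed alike, in the order of their median reaction energies; each gives that median and the median of how far the bonds have come at the saddle points: this step's own class, 223 steps: -43.3 kcal/mol, 31%; 299 steps of the kind a 1,3-dipolar cycloaddition of a sulfine (a thiocarbonyl oxide) to an alkene: -30.6 kcal/mol, 37%; 128 steps of the kind a loss of dihydrogen from a five-membered ring (a 1,4-elimination across the ring): +10.1 kcal/mol, 47%. On a next step of this step's class allow for 3 points to either side of the class's median: eight of ten or more of its steps lie within that; less far the more downhill that next step is. At the more reliable ωB97M-V/def2-TZVP the median reaction energy for the 1,3-dipolar cycloaddition of a sulfine to an alkene would be about -27 kcal/mol in place of -30.6 kcal/mol.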